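What actually changes, atom by atom, when this alcohol meets this imine?

Let us take it from the drawing: `C[C@H:6](C1CCC1)[OH:3].C[N:9]=[CH2:1]>>C[C:6](C1CCC1)=[O:3].C[NH:9][CH3:1]`. As drawn, from left to right, this step is an uncatalysed transfer of two hydrogens from an alcohol to an imine.

Begin with the groups at the reacting atoms. In the alcohol, `C[C@@H:6]([OH:3])C1CCC1`, C6 bears a methyl group, a cyclobutyl ring, the oxygen O3 and the hydrogen H6, and it is a stereocentre as drawn. O3 is a hydroxyl oxygen and holds H3. In the imine, `[CH2:1]=[N:9]C`, C1 is a methylene end double-bonded to N9, and N9 bears a methyl group.

Now look at the other side. The alcohol has become the ketone `C[C:6](=[O:3])C1CCC1`, and the imine has become dimethylamine, `C[NH:9][CH3:1]`. H6 passes from C6 to C1: H6-C6 breaks and H6-C1 is the new bond. H3 passes from O3 to N9: O3-H3 breaks and H3-N9 is the new bond. C6-O3 rises to a double bond. In the ketone C6 has three neighbours and is a stereocentre no longer. C1-N9 drops to a single bond. C1 is now a methyl carbon with three hydrogens, and N9 carries two methyl groups and the former H3.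

All energies are electronic energies in the gas phase; the two levels differ in how the energy is computed, not in the structures: the geometries are those of B3LYP-D3(BJ)/def2-SVP; a reaction energy is the difference between the separate, relaxed molecules of the two sides. At B3LYP-D3(BJ)/def2-SVP this step's reaction energy is -12.9 kcal/mol; at B3LYP-D3(BJ)/def2-TZVP it is -12.4 kcal/mol; the shift is +0.5 kcal/mol. Within the class, over 168 counted steps, the median shift is +2.1 kcal/mol and eight of ten fall between +1.2 kcal/mol and +3.2 kcal/mol; this step is among those counted and lies under that span. Given a further step of the class, the class's rule gives that step's reaction energy at B3LYP-D3(BJ)/def2-TZVP as the one at B3LYP-D3(BJ)/def2-SVP plus 2.1 kcal/mol, allowing 1.1 kcal/mol (how far that span reaches from its median); the margin is on the shift between the two levels alone, not on how accurate either level is. For this step the rule yields -12.9 kcal/mol plus 2.1 kcal/mol, that is -10.8 kcal/mol, where B3LYP-D3(BJ)/def2-TZVP gives -12.4 kcal/mol; the difference, 1.6 kcal/mol, is outside the margin.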